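Look at the step as drawn: `Br/[CH:3]=[CH:1]/[CH:4]=[CH2:9].C[C:5](C)=[CH:6]C=O>>C[C:5]1(C)[CH2:9][CH:4]=[CH:1][C@H:3](Br)[C@@H:6]1C=O`. What sits on the reacting atoms? C3 carries a bromine, C6 carries the formyl group, C5 carries two methyl groups, and C9 is a methylene end. Two bonds form, C9-C5 and C3-C6, so a six-membered ring closes. C4-C1 rises to a double bond, while C9-C4, C1-C3 and C5-C6 each drop to a single bond. The step drawn here, read from left to right, is a Diels-Alder reaction.

How hard should that be? The forecaster reasoned that the two methyl groups on C5 would weaken the dienophile's reactivity. It expected the bromine on C3 to add a further cost in the endo arrangement. The forecaster concluded that both features would push the barrier up. And what should the step release? The forecaster reasoned that turning two pi bonds into two sigma bonds would release energy. It expected the lost conjugation and the quaternary centre at C5 to reduce that release. It thought the new cyclohexene ring would help.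

To put all this on a scale, note that the level is ωB97M-V/def2-TZVP//B3LYP-D3(BJ)/def2-SVP in the gas phase, the energies are given in electronic energy and a barrier is counted from the separated molecules, unless something else is named. How high is the barrier? The calculation gives a barrier of 21.2 kcal/mol at ωB97M-V/def2-TZVP//B3LYP-D3(BJ)/def2-SVP in the gas phase, in electronic energy, above the separated molecules. The blind forecast of 27.0 kcal/mol for the barrier in electronic energy above the separated molecules at ωB97M-V/def2-TZVP//B3LYP-D3(BJ)/def2-SVP in the gas phase lies 5.8 kcal/mol over the calculated value.

Take zero-point energy next: you get a barrier of 23.3 kcal/mol at ωB97M-V/def2-TZVP//B3LYP-D3(BJ)/def2-SVP in the gas phase, in electronic energy with zero-point energy, above the separated molecules. Enthalpy brings a barrier of 22.2 kcal/mol at ωB97M-V/def2-TZVP//B3LYP-D3(BJ)/def2-SVP in the gas phase, in enthalpy, above the separated molecules. Free energy comes next, and there you read a barrier of 37.3 kcal/mol at ωB97M-V/def2-TZVP//B3LYP-D3(BJ)/def2-SVP in the gas phase, in free energy (harmonic, 1 atm), above the separated molecules. The treatment of low modes after Grimme places each vibration's entropy between that of a harmonic oscillator and that of a free rotor, the softer the vibration, the closer to the rotor, while zero-point energy and enthalpy stay harmonic. With that treatment you have a barrier of 37.9 kcal/mol at ωB97M-V/def2-TZVP//B3LYP-D3(BJ)/def2-SVP in the gas phase, in free energy (low modes after Grimme, 1 atm), above the separated molecules. Change the standard state and the harmonic value becomes a barrier of 35.4 kcal/mol at ωB97M-V/def2-TZVP//B3LYP-D3(BJ)/def2-SVP in the gas phase, in free energy (harmonic, 1 M), above the separated molecules. The low-mode value becomes a barrier of 36.0 kcal/mol at ωB97M-V/def2-TZVP//B3LYP-D3(BJ)/def2-SVP in the gas phase, in free energy (low modes after Grimme, 1 M), above the separated molecules.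

Where does the step lead? The calculation returns a -34.9 kcal/mol reaction energy at B3LYP-D3(BJ)/def2-SVP in the gas phase, in electronic energy, between the minima at the two ends of the path. You also get a -39.5 kcal/mol reaction energy at ωB97M-V/def2-TZVP//B3LYP-D3(BJ)/def2-SVP in the gas phase, in electronic energy, between the minima at the two ends of the path. Then comes a -43.0 kcal/mol reaction energy at ωB97M-V/def2-TZVP//B3LYP-D3(BJ)/def2-SVP in the gas phase, in electronic energy, between the separate, relaxed molecules of the two sides. The blind forecast of -30.0 kcal/mol for the reaction energy in electronic energy between the separate, relaxed molecules of the two sides at ωB97M-V/def2-TZVP//B3LYP-D3(BJ)/def2-SVP in the gas phase lies 13.0 kcal/mol over the calculated value.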